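Start with what sits on the reacting atoms. In `C/[N+:4]([CH2-:1])=[CH:9]/C#N` the nitrogen N4 carries a formal positive charge and a methyl group, and it lies between two carbons. One of them, C1, is a bare methylene end drawn with the negative charge. C9 on the other side holds one hydrogen and the cyano group. The alkyne `C[Si](C)(C)[C:8]#[CH:3]` has a trimethylsilyl group on C8 and only a hydrogen on C3.

The product `C[Si](C)(C)[C:8]1=[CH:3][CH2:1][N:4](C)[C@@H:9]1C#N` is a five-membered ring. To get there, C9-C8 forms and C1-C3 forms, so the carbon with the cyano group ends up next to the carbon with the silyl group, and the methylene end joins the unsubstituted alkyne carbon. C8-C3 drops to a double bond inside the new ring, N4-C9 drops to a single bond, and nitrogen ends up as a neutral amine.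

That much the drawings tell. How high is the hill between the two sides? And from which starting point is it counted, given that two molecules have to meet before anything happens?

A convention comes before any figure: what follows is electronic energy at ωB97M-V/def2-TZVP on geometries from B3LYP-D3(BJ)/def2-SVP in the gas phase wherever nothing else is named, with each barrier counted from the separated molecules. For this saddle point the calculation gives a barrier in electronic energy above the separated molecules at ωB97M-V/def2-TZVP//B3LYP-D3(BJ)/def2-SVP in the gas phase that comes to 1.3 kcal/mol.

Is there a second place from which the count can begin? The same saddle point also has a barrier in electronic energy above the complex of the two partners at ωB97M-V/def2-TZVP//B3LYP-D3(BJ)/def2-SVP in the gas phase that comes to 6.7 kcal/mol. How far apart do the two zeros lie at the level that produced the geometries? There, counted from the complex of the two partners the barrier in electronic energy at B3LYP-D3(BJ)/def2-SVP in the gas phase is 7.6 kcal/mol higher than counted from the separated molecules. Keep basis-set superposition in mind: with a double-zeta basis, partners that sit close use each other's basis functions, so the complex and the saddle point both come out a few kcal/mol too low relative to the separated molecules.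

Next question: what do other levels say when the geometries are left untouched? Side by side, keeping the structures of the saddle point and of the minima on both sides as B3LYP-D3(BJ)/def2-SVP gave them, the barrier in electronic energy above the separated molecules in the gas phase is -2.2 kcal/mol at B3LYP-D3(BJ)/def2-SVP, 7.1 kcal/mol at B3LYP/6-31G(d), 2.9 kcal/mol at ωB97X-D/def2-TZVP and 1.3 kcal/mol at ωB97M-V/def2-TZVP. Each can be read as a shift against the geometry's own level. For one of them, going from B3LYP-D3(BJ)/def2-SVP to B3LYP/6-31G(d)//B3LYP-D3(BJ)/def2-SVP, in electronic energy in the gas phase, raises the barrier, counted from the separated molecules, by 9.3 kcal/mol. For another, going from B3LYP-D3(BJ)/def2-SVP to ωB97X-D/def2-TZVP//B3LYP-D3(BJ)/def2-SVP, in electronic energy in the gas phase, raises the barrier, counted from the separated molecules, by 5.1 kcal/mol.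

Last comes the medium, which a synthetic chemist will ask about straight away. What does a solvent model do to the number? Two solvents were tried, each in two descriptions. To begin, going from the gas phase to a conductor-like polarizable continuum model of toluene at B3LYP-D3(BJ)/def2-SVP, in electronic energy, raises the barrier, counted from the separated molecules, by 1.6 kcal/mol. Next, going from the gas phase to the SMD (solvation model based on density) continuum model of toluene at B3LYP-D3(BJ)/def2-SVP, in electronic energy, raises the barrier, counted from the separated molecules, by 1.5 kcal/mol. Then, going from the gas phase to a conductor-like polarizable continuum model of acetonitrile at B3LYP-D3(BJ)/def2-SVP, in electronic energy, raises the barrier, counted from the separated molecules, by 2.8 kcal/mol. Finally, going from the gas phase to the SMD (solvation model based on density) continuum model of acetonitrile at B3LYP-D3(BJ)/def2-SVP, in electronic energy, raises the barrier, counted from the separated molecules, by 2.1 kcal/mol.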